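Question: follow the shift of the formyl group in `C=CC(N)(O)C=O` along its reaction path and say where the transition state lies and what the barrier is.

Answer. At the reactant end, with all bonds as drawn, the molecule is `N[C:9](O)([CH:3]=O)[CH:5]=[CH2:4]`. C9 is a carbon with four single bonds: it bears an amino group, a hydroxyl group, the formyl carbon C3 and the vinyl carbon C5. C5 is joined by a double bond to the terminal methylene carbon C4. The product is `N/[C:9](O)=[CH:5]/[CH2:4][CH:3]=O`. There the formyl carbon C3 is attached to C4, which has become a saturated methylene carbon, and the double bond lies between C9 and C5, so that C9 still carries its amino and hydroxyl groups but is now an alkene carbon.

Reading one structure against the other gives the list of changes. C9-C3 breaks. C3-C4 forms. C9-C5 rises to a double bond. C5-C4 drops to a single bond. The formyl group thus moves from one end of a chain of three carbons to the other end, and the double bond moves the opposite way. The reacting atoms C9, C5, C4 and C3 form a ring of four atoms in the transition state.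

Three questions are open. How are the two bonds to C3 at points along the path? Where in the stretch of bond change does the transition state lie? How high is the barrier?

Two conventions are needed for the walk along the path. For the bonds, bond orders are Wiberg bond orders in the IAO basis. For the heights, energies are given in electronic energy at B3LYP-D3(BJ)/def2-SVP in the gas phase, unless something else is named, and a barrier is counted from the minimum at the reactant end of the path.

The thing to look at on the reactant side of the path is the formyl carbon C3 and its two distances, one to C9 and one to C4. The calculation gives that at 27% of the stretch of the path in which the bonds change the electronic energy at B3LYP-D3(BJ)/def2-SVP in the gas phase is 36.4 kcal/mol above the minimum at the reactant end of the path, with C3-C4 at 2.32 Å (bond order 0.17), C9-C3 at 1.78 Å (0.67).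

Next comes the top of the path. On its place, the calculation gives that the transition state comes at 51% of the stretch of the path in which the bonds change. By the measure of the bonds, judged by how far the bond changes have come, the transition state is central. Do the changes come in separate phases? The calculation finds that along the path the bonds change in one stage. Which of the two bonds to C3 has come further at the top? Here at the transition state, C9-C3 is further along than C3-C4.

Beyond the top, the same two distances at C3 are the ones to read again. On the product side the calculation gives that at 73% of the stretch of the path in which the bonds change the electronic energy at B3LYP-D3(BJ)/def2-SVP in the gas phase is 38.1 kcal/mol above the minimum at the reactant end of the path, with C3-C4 at 1.78 Å (bond order 0.73), C9-C3 at 2.22 Å (0.16).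

What remains is the height of the top itself. The calculation gives a 50.2 kcal/mol barrier in electronic energy above the minimum at the reactant end of the path at B3LYP-D3(BJ)/def2-SVP in the gas phase. An energy from a second method on the same geometries gives a 54.2 kcal/mol barrier in electronic energy above the minimum at the reactant end of the path at ωB97M-V/def2-TZVP//B3LYP-D3(BJ)/def2-SVP in the gas phase.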